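Let me begin with what the forecaster could see. It had the structures and the bonds that change. It had no number of the calculation. The step as drawn: `[Cl:9][c:5]1nc2ccccc2cc1CN(c1ccccc1)C.c1cc[n-:8]n1>>c1cn[n:8](-[c:5]2nc3c(cccc3)cc2CN(C)c2ccccc2)c1.[Cl-:9]`.

The step is an attack by an anionic nucleophile at a halogen-bearing aromatic carbon.

I read the drawing. C5 is a ring carbon, bonded to the ring nitrogen and to Cl9. N8 is the charged nitrogen of the pyrazolide. C5-N8 forms and C5-Cl9 breaks. The carbon next to C5 carries an aminomethyl group.

What did the forecaster make of this? The forecaster reasoned that the ring nitrogen beside C5 would take up negative charge. It judged a long-lived addition intermediate unlikely with only that one activator. It expected one transition state, since chloride should leave well. The forecaster judged the pyrazolide a moderate nucleophile and expected that to push the transition state somewhat later. The forecaster expected the aminomethyl group to raise the barrier slightly. The forecaster argued that weak contacts would hold the anion to the substrate, and that this would enlarge the barrier. The forecaster concluded with one figure for the barrier. The forecaster pictured C5-N8 as well formed but unfinished at the transition state. It expected C5-Cl9 to be stretched, with chloride substantially but incompletely gone.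

Now I turn to the calculation. Both energies and geometries stem from the neural network potential OrbMol v2. The scale is gas-phase electronic energy, from the two partners' complex, unless said otherwise.

How high is the barrier? The calculation returns a barrier that comes to 10.3 kcal/mol. The blind forecast of 15.0 kcal/mol for the barrier was 4.7 kcal/mol too high. The path was traced from a single initial conformer.

The whole step comes out at a reaction energy of -36.6 kcal/mol between the path's two minima, the products lying together as one complex.

Now the saddle point itself. GFN2-xTB gave the Wiberg bond orders and the charges. Charge comes next: the pyrazolide has given up charge at the saddle point, and the substrate has taken up charge at the saddle point. The two changing bonds carry a C5-N8 bond order of 0.38 in the transition state and a C5-Cl9 bond order of 0.88.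

I want the lengths now. The forming bond shows C5-N8 at 1.99 Å at the saddle point. The guess of 1.88 Å for C5-N8 proved 0.11 Å too short. The product has a C5-N8 separation of 1.42 Å at the product end of the path.

I take C5-Cl9 now. The reactant has C5-Cl9 at 1.75 Å at the path's start. The saddle point has C5-Cl9 at 1.80 Å at the saddle. The forecast of 2.12 Å for C5-Cl9 turned out 0.32 Å too long. The potential approximates ωB97M-V/def2-TZVPD. A shift fitted to DFT on steps of this kind lowered the energy of the saddle point by three tenths of a kcal/mol.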